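`CO[C:2]1=[N:4][C@@H:7](C(=O)N(C)C)[CH2:9]1>>CO[C:2](/[N:4]=[CH:7]/C(=O)N(C)C)=[CH2:9]`

`CO[C:2]1=[N:4][C@H:7](C2OCCO2)[CH2:9]1>>CO[C:2](/[N:4]=[CH:7]/C1OCCO1)=[CH2:9]`

One class holds both reactions shown: taken from left to right as drawn, either one is a four-electron ring opening of a 1-azetine.

One group is swapped between the two structures, the one on C7. The dimethylcarbamoyl member has a carbonyl carbon bonded straight to C7, and that carbonyl carbon carries the dimethylamino group. The 1,3-dioxolan-2-yl member has the saturated ring of that name there, joined through the carbon between its two oxygens.

On the left of each arrow stands a four-membered ring containing one nitrogen. Going round that ring, the atoms are C2, N4, C7 and C9; C2 carries a methoxy group, C9 is a methylene, and C2-N4 is drawn as the double bond. On the right of each arrow the ring has opened into a chain, with C9 as a methylene end, followed by C2, N4 and C7. The same changes apply to both members. C9-C7 breaks, and it is the one bond lost. C9-C2 rises to a double bond, N4-C7 rises to a double bond, and C2-N4 drops to a single bond.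

The swapped group sits directly on C7 on both sides, so it is on an atom whose bonds change. On the left, C7 is a ring carbon bonded to N4, C9 and a hydrogen. On the right, C7 is the carbon end of the N4-C7 double bond and keeps its hydrogen.

The structures of reactants and products were optimised once, at B3LYP-D3(BJ)/def2-SVP, and their harmonic frequencies come from that level too; which member has the lower, that is the more negative, reaction energy is said only for differences above 1.0 kcal/mol; both reaction energies are defined alike: the difference between the reactant and the product, each at its lowest located minimum, with the left-hand side subtracted; the reaction energies compared come from the single level B3LYP-D3(BJ)/def2-SVP, for the gas phase; a molecule's zero-point-corrected energy takes in, beside the electronic energy, the energy that its harmonic vibrations keep at absolute zero.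

In electronic energy the reaction energy of the dimethylcarbamoyl member is 1.9 kcal/mol and that of the 1,3-dioxolan-2-yl member 4.5 kcal/mol; the dimethylcarbamoyl member's reaction energy is the lower of the two, by 2.6 kcal/mol.

Taken in the zero-point-corrected energy, the reaction energy is 0.6 kcal/mol in the dimethylcarbamoyl member's case and 3.3 kcal/mol in the 1,3-dioxolan-2-yl member's, so that the dimethylcarbamoyl member lies 2.7 kcal/mol lower.

The difference, the 1,3-dioxolan-2-yl member's reaction energy less the dimethylcarbamoyl member's, is what a formal exchange would cost or give: the 1,3-dioxolan-2-yl member's reaction forwards together with the dimethylcarbamoyl member's backwards.

As the kind of energy changes, the dimethylcarbamoyl member's reaction energy shifts by -1.3 kcal/mol, the 1,3-dioxolan-2-yl member's by -1.2 kcal/mol; the difference between the two changes by 0.1 kcal/mol, from +2.6 kcal/mol to +2.7 kcal/mol.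

For this class the count runs over 313 pairs, which draw on 264 reactions: the median shift of a reaction energy is 0.9 kcal/mol in size, the median change of a difference 0.2 kcal/mol; eight in ten differences change by 0.3 kcal/mol or less; 232 pairs can be ranked in electronic energy, and in the zero-point-corrected energy the ranking is unchanged in 228, reversed in none and lost, as too close, in 4; this pair was itself counted.

If the pair is a new one of this class, the difference in the zero-point-corrected energy can be put equal to the one in electronic energy, a rule that is off by 0.3 kcal/mol or less eight times out of ten; the lower member stays the lower in 228 of 232 pairs that can be ranked; the 0.2 kcal/mol of a difference compares with 0.9 kcal/mol for a reaction energy on its own: at least double; the counts compare one setting with the other and give no verdict on the harmonic treatment.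

The rule, applied to this pair, misses by 0.1 kcal/mol, within the 0.3 kcal/mol allowed; the dimethylcarbamoyl member stays the lower member, in electronic energy and in the zero-point-corrected energy.

How often such an estimate holds was counted on some computed cases of the class; for further cases it may hold less often.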